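Here is the step on our whiteboard. `[Pd+:4]([c:3]1c(OC)cc(nc1)C[S@@+](c1[nH]c2cscc2n1)[O-])(<-[P:1](C1CCCCC1)(C1CCCCC1)C1CCCCC1)<-[OH:2][B-:5](O)(O)[c:6]1ccc(F)cc1>>[Pd:4](<-[P:1](C1CCCCC1)(C1CCCCC1)C1CCCCC1)([c:3]1cnc(cc1OC)C[S@+]([O-])c1[nH]c2cscc2n1)(<-[OH:2][B:5](O)O)[c:6]1ccc(F)cc1` We begin at the fluorine, at the far end of the drawing, and walk around its ring to C6, then across to B5, which holds O2 and its other hydroxy groups. From O2 we step onto Pd4. Pd4 carries tricyclohexylphosphine through P1. Pd4 also holds C3, a carbon of a pyridine ring with a methoxy group beside it; a methylene arm on that ring leads to a sulfoxide sulfur and on to an imidazole fused to a thiophene. At the start C6 is bound to B5 and already reaches the fourth site on Pd4. In kind, the step is a transmetalation from boron to palladium. C6 leaves B5 for Pd4. This is one step of the cycle, from a complex taken as formed. The drawing puts a positive charge on Pd4 and a negative charge on B5 at the start, and we find neither charge at the end. A neural network potential named OrbMol v2 provided both energies and geometries.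

The forecaster, with only the drawing in hand, read the boron as tetracoordinate and anionic, which made its aryl group strongly nucleophilic, and read the cationic metal as a strong electrophile with an open site opposite P1. Since C6 already leaned toward Pd4, the forecaster judged that much of the reorganisation had been done in the starting minimum. The step looked like an ipso attack, with C6 sliding onto Pd4 while B5 relaxed from tetrahedral toward planar boric acid that stayed attached through O2. Charge neutralisation seemed to make this strongly downhill in the gas phase, and that argued for an early saddle point and a modest barrier. Against this the forecaster set the strained tight ring through O2, B5 and C6, the strong bond the aryl had to give up, and the fluorine, which slightly reduced its nucleophilicity. The carbon C3 opposite O2 was thought to hold that oxygen loosely, which helped B5 flatten but weakened the bridge. At an early saddle point, the forecaster reasoned, the forming bond would still be clearly longer than a finished one and the breaking bond only partly broken.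

Now we set the calculation beside that reasoning. The potential stands in for ωB97M-V with def2-TZVPD. We write the energies on the board first. Gas-phase electronic energy is meant, measured from the starting form. The path crosses a saddle point 12.8 kcal/mol above the start. A single starting conformer stands behind the barrier. The end lies at 0.8 kcal/mol against the start, which counts as level. With this potential and from this starting form, the forecast of a strongly downhill step did not hold. The forecast of 10.0 kcal/mol for the barrier came out 2.8 kcal/mol too low.

We follow the migrating carbon next. Pd4-C6 is 2.34 Å in the starting form, 2.15 Å at the top of the barrier and 2.03 Å in the final form. The forecast of 2.30 Å for the forming bond at the saddle point lay 0.15 Å too long. In the starting form C6-B5 is 1.65 Å, at the top of the barrier 2.02 Å. The forecast of 1.80 Å for the breaking bond at the saddle point ended up 0.22 Å too short.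

We turn to the other neighbours of the metal. At the top of the barrier C6 stands opposite P1, and O2 opposite C3. At the top of the barrier the angle C6-Pd4-O2 comes to 81°; it is 69° in the starting form and 87° in the final form. The angle C3-Pd4-O2 is 172° in the starting form, 169° at the top of the barrier and 170° in the final form.

We finish on the boron side of the board. B5-O2 is 1.47 Å at the top of the barrier, against 1.55 Å in the starting form and 1.40 Å in the final form. At the top of the barrier the sum of the three oxygen-boron-oxygen angles at B5 comes to 342°; it is 329° in the starting form and 360° in the final form.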